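At the reactant end of the path every bond stands as drawn on the left of this reaction: `CC(C)[O-:9].C[C@@H]1[CH2:6][O:2]1>>CC(C)[O:9][CH2:6][C@@H](C)[O-:2]`. One species is the anion `CC(C)[O-:9]`, whose negative charge sits on O9; that oxygen is bonded to a carbon carrying two methyl groups and one hydrogen. The other species is `C[C@@H]1[CH2:6][O:2]1`, a three-membered ring with one methyl substituent. Its oxygen is O2 and its methylene carbon is C6. The third ring atom, the carbon with the methyl group, carries no label, and none of its bonds changes. The step drawn here, read from left to right, is a ring opening of an epoxide by an anionic nucleophile.

Comparing the two sides of the drawing settles what must happen to the bonds. O9-C6 forms and C6-O2 breaks. The negative charge, on O9 at the left, stands on O2 at the right, and the three-membered ring is gone. O2 remains bonded to the methyl-bearing carbon alone, while O9 now links C6 to the carbon with the two methyl groups. The drawing cannot say how the energy and the bond lengths run between these two ends; that takes the calculation.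

Unless something else is named, an energy here is an electronic energy at B3LYP-D3(BJ)/ma-def2-SVP (with p functions on hydrogen) in a conductor-like polarizable continuum model of methanol, and a barrier is counted from the complex of the two partners; the geometries were optimised in that medium too. Charges are IAO charges and bond orders are Wiberg bond orders in the IAO basis. The path runs in one stage.

Attention belongs on O9, C6 and O2, the three atoms that share the two changing bonds. In the calculation, 23% into the stretch of the path in which the bonds change, the electronic energy at B3LYP-D3(BJ)/ma-def2-SVP (with p functions on hydrogen) in a conductor-like polarizable continuum model of methanol stands at 8.9 kcal/mol above the complex of the two partners; O9-C6 is 2.33 Å long (bond order 0.11), C6-O2 is 1.58 Å long (0.78).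

Where on this stretch does the transition state lie? On the computed path, the transition state comes at 41% of the stretch of the path in which the bonds change.

How far have the changing bonds moved at that point, measured by bond order? The two forming and breaking bonds have made 34% of their change in bond order at the transition state, on average: by that measure (under 40% early, over 60% late) it is early; where it lies on the way, in per cent of the stretch, is another measure.

And how high does the transition state stand? The calculation finds a 12.4 kcal/mol barrier in electronic energy above the complex of the two partners at B3LYP-D3(BJ)/ma-def2-SVP (with p functions on hydrogen) in a conductor-like polarizable continuum model of methanol. Beside it stands a 13.6 kcal/mol barrier in electronic energy above the complex of the two partners at ωB97M-V/def2-TZVP//B3LYP-D3(BJ)/ma-def2-SVP (with p functions on hydrogen) in a conductor-like polarizable continuum model of methanol.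

O9 and C6 are again the atoms to look at, along with O2. The calculation has it that 77% into the stretch of the path in which the bonds change, the electronic energy at B3LYP-D3(BJ)/ma-def2-SVP (with p functions on hydrogen) in a conductor-like polarizable continuum model of methanol stands at 2.5 kcal/mol below the complex of the two partners; O9-C6 is 1.78 Å long (bond order 0.70), C6-O2 is 2.11 Å long (0.20). At 77% of that stretch the path is not yet at its end: the energy there lies 23.5 kcal/mol above the minimum at the product end of the path. The calculation gives a reaction energy in electronic energy between the minima at the two ends of the path at B3LYP-D3(BJ)/ma-def2-SVP (with p functions on hydrogen) in a conductor-like polarizable continuum model of methanol that comes to -26.0 kcal/mol.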